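A: The step as drawn is `C1CN(C2CN(C([CH:8]=[CH2:3])=O)C2)CCN1C(CNc1c(O)cc(c(Cl)c1)Cl)=O.[N+:7]([O-:9])#[C:5]C1CCCCC1>>c1(NCC(N2CCN(CC2)C2CN(C2)C([C@@H:8]2[O:9][N:7]=[C:5](C3CCCCC3)[CH2:3]2)=O)=O)c(cc(c(Cl)c1)Cl)O`. C3-C5 and C8-O9 have to form, and the drawing shows no bond breaking outright.

B: What happens to the bonds around those four atoms?

A: C3-C8 becomes a single bond. C5-N7 is a triple bond in the reactant and a double bond in the product. N7 carries a positive formal charge and O9 a negative one.

B: And which groups sit on the reacting atoms?

A: C3 is a methylene end. C8 carries the carbonyl group of the amide. C5 carries the cyclohexyl ring.

B: What do the new bonds close?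

A: The product holds a new ring of five atoms, with one nitrogen and one oxygen in it. The drawing shows a cycloaddition of a nitrile oxide to a terminal alkene.

B: Are the two new bonds equally formed at the saddle point? How far apart are their atoms?

A: The saddle point shows 2.13 Å for C3-C5 and 2.31 Å for C8-O9 at the saddle point. The product has C3-C5 measuring 1.51 Å at the product end of the path and a C8-O9 distance of 1.45 Å at the path's end.

B: How much bond is there in each?

A: Here charges and Wiberg bond orders are from GFN2-xTB. The transition state has a bond order of 0.28 for C3-C5 in the transition state and a bond order of 0.17 for C8-O9.

B: And the three bonds that lose order?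

A: The same structure gives a bond order of 1.66 for C3-C8, a bond order of 2.11 for C5-N7 and a bond order of 1.35 for N7-O9.

B: How high does the barrier lie?

A: Gas-phase electronic energy is meant, counted from the isolated molecules. Structures and energies are those of OrbMol v2, a neural network potential. The potential approximates ωB97M-V with def2-TZVPD. A small network taught on like steps at the potential's target DFT level corrected both geometries and energies. This step has a barrier that comes to 5.5 kcal/mol. A single initial conformer underlies the barrier.

B: And the balance between the two sides?

A: The energies give a reaction energy that comes to -51.5 kcal/mol, between the separate, relaxed molecules of both sides.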